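How high is the barrier of the step `C[c:3]1[n:1][n:5][cH:7][n:8][n:10]1.CO[C:11]#[C:2]C>>CO[C:11]1=[C:2](C)[C@:3]2(C)[N:1]=[N:5][C@H:7]1[N:8]=[N:10]2`? The six-membered ring `C[c:3]1[n:1][n:5][cH:7][n:8][n:10]1` has four nitrogen atoms and two carbon atoms: C3 bears a methyl group and C7 a hydrogen, with N1 and N5 linking them on one side and N8 and N10 on the other. The alkyne `C[C:2]#[C:11]OC` has a methoxy group on C11 and a methyl group on C2. The step drawn here, read from left to right, is a Diels-Alder reaction of an azine with an alkyne. The reacting atoms are C3 and C7 of the ring and C2 and C11 of the alkyne. C3-C2 forms between the two carbons that bear methyl groups, and C7-C11 forms between the carbon with the hydrogen and the carbon with the methoxy group. C2-C11, a triple bond in the alkyne, is a double bond in the product. The ring bonds C3-N1, C3-N10, N5-C7 and N8-C7 each drop to a single bond, and N1-N5 and N10-N8 each rise to a double bond. What is new in the product is a bicyclic skeleton: C3 and C7 are bridgeheads with four single bonds each, joined by three bridges of two atoms. B3LYP-D3(BJ)/def2-SVP, gas phase, for energies, geometries and harmonic frequencies alike; in this class two molecules meet at the saddle point, and both barriers count from the separated molecules. No vibration is ever at rest; what all of them keep at absolute zero is the zero-point energy, and its change enters the barrier. On this step a correction of +1.6 kcal/mol links the electronic barrier, 15.0 kcal/mol, to the barrier with zero-point energy, 16.6 kcal/mol. Four in five corrections among 182 counted steps of this class fall between +0.8 kcal/mol and +1.5 kcal/mol; the median is +1.1 kcal/mol; the step told here lies over that range. The rule to carry over: electronic barrier plus 1.1 kcal/mol gives the barrier with zero-point energy, within 0.4 kcal/mol for at least four in five counted steps. Tried on this step: 15.0 kcal/mol and 1.1 kcal/mol add up to 16.1 kcal/mol; the calculation gives 16.6 kcal/mol: 0.5 kcal/mol off, outside the margin.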